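Student: In `C[C:6](C)(/[N:7]=[O+:2]\[NH-:4])[OH:3]>>C[C:6](C)=[N:7][O:2][NH:4][OH:3]`, how does the hydroxyl group get from carbon to nitrogen, and what does the trip cost?

Tutor: Start with the bonds that have to be made and broken. N4-O3 forms. C6-O3 breaks. Those are the two changes that the drawings show directly at the hydroxyl oxygen, and O3 takes part in each of them. Now look at what surrounds them. In the reactant `C[C:6](C)(/[N:7]=[O+:2]\[NH-:4])[OH:3]` the carbon C6 carries two methyl groups, the hydroxyl oxygen O3 and the nitrogen N7. N7 is drawn with a double bond to O2, which bears a formal positive charge, and O2 is bonded to N4, which bears one hydrogen and a formal negative charge. In the product `C[C:6](C)=[N:7][O:2][NH:4][OH:3]` both formal charges are gone, and the chain runs from C6 through N7, O2 and N4 to O3. C6-N7 rises to a double bond, and O2-N7 drops to a single bond. The hydrogen on O3 and the hydrogen on N4 stay where they are.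

That leaves several questions which the drawings cannot settle. How do the lengths of the two bonds at O3 stand at the beginning of the stretch in which the bonds change, and what is the energy there? Where on that stretch does the transition state lie? How far have the two bonds at O3 come when the top is reached? How high is the top?

Two conventions are needed for the walk along the path: bond orders are Wiberg bond orders in the IAO basis, and energies are given in electronic energy at B3LYP-D3(BJ)/def2-SVP in the gas phase, unless something else is named, and a barrier is counted from the minimum at the reactant end of the path.

Begin at the reactant end and keep your eye on O3, on its distance to N4 on one side and to C6 on the other. In the calculation, at 3% of the stretch of the path in which the bonds change the electronic energy at B3LYP-D3(BJ)/def2-SVP in the gas phase is 36.5 kcal/mol above the minimum at the reactant end of the path, with N4-O3 at 2.19 Å (bond order 0.14), C6-O3 at 1.43 Å (0.94).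

Next, look for the top of the path. As computed, the transition state lies at 37% of the stretch of the path in which the bonds change. The question about the two bonds of O3 belongs to this place, and here at the transition state, N4-O3 and C6-O3 are about equally far along. As for the character of this saddle point, judged by how far the bond changes have come, the transition state is central. Asked whether the changes come in separate episodes, the path shows that along the path the bonds change in one stage.

Now the height. The climb to this saddle point comes out as a 49.0 kcal/mol barrier in electronic energy above the minimum at the reactant end of the path at B3LYP-D3(BJ)/def2-SVP in the gas phase. A second energy evaluation on the same geometries gives a 45.7 kcal/mol barrier in electronic energy above the minimum at the reactant end of the path at ωB97M-V/def2-TZVP//B3LYP-D3(BJ)/def2-SVP in the gas phase.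

Finally, go on toward the product end and look once again at O3 and at its two partners, N4 and C6. On that side of the path, at 78% of the stretch of the path in which the bonds change the electronic energy at B3LYP-D3(BJ)/def2-SVP in the gas phase is 30.3 kcal/mol above the minimum at the reactant end of the path, with N4-O3 at 1.67 Å (bond order 0.85), C6-O3 at 2.10 Å (0.14).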